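Student: How high is the barrier when `CC1([CH2:8][CH2:3][NH2:9])CO1` sheds its amino-bearing carbon, and what does the transition state look like?

Tutor: Let us begin where a forecaster began, with nothing but the drawn structures. The forecaster pictured the step as the reverse of a carbene slipping into a bond between carbon and hydrogen. It reasoned that such an insertion is very favourable in the forward sense, so that the reverse should have to pay that energy back. The forecaster thought that the amino group would soften the cost by stabilising the one-carbon fragment that leaves. The epoxide ring was thought to be a spectator that would give no help. From this the forecaster expected a barrier somewhat above the energy of the reaction itself. The forecaster argued that so costly a step should have a transition state that looks like the products. It reasoned that C8-C3 would already be largely broken there, and that H3 would stand roughly midway between the two carbons. The forecaster concluded that the transition state would be late.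

Now the structures themselves. In `CC1([CH2:8][CH2:3][NH2:9])CO1` the methylene carbon C8 hangs on the quaternary carbon of the three-membered epoxide ring and carries C3, which bears H3 and the amino nitrogen N9. In the step C8-C3 breaks, C3-H3 breaks and C8-H3 forms, which leaves `CC1([CH3:8])CO1` and the fragment `[CH-:3]=[NH2+:9]`. The three atoms C8, C3 and H3 make up the ring at the saddle point, and N9 stands outside it.

Take the geometry one bond at a time. The carbon-carbon bond starts from a C8-C3 distance of 1.54 Å at the reactant end of the path, and the optimised saddle point has a C8-C3 distance of 2.37 Å at the transition state. On that separation, the forecast of 2.15 Å for C8-C3 came out 0.22 Å too short. The migrating hydrogen starts from a C3-H3 distance of 1.10 Å at the reactant end of the path, and at the saddle point the calculation finds a C3-H3 distance of 1.21 Å at the transition state. The forecast of 1.45 Å for C3-H3 came out 0.24 Å too long. On the other side of the hydrogen, C3-H3 at the transition state, 1.21 Å, is shorter than C8-H3, 1.52 Å.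

Lengths alone do not tell how far each bond has changed. A word on terms: by bond order is meant the Wiberg bond order in the IAO basis, by charge the IAO charge, at B3LYP-D3(BJ)/def2-SVP. For the carbon-carbon bond, C8-C3 has covered 52% of the way to its product bond order at the transition state. For the two bonds to hydrogen, C3-H3 has covered 31% of the way to its product bond order, and C8-H3 has covered 30% of the way to its product bond order. Over the whole set, on average the three forming and breaking bonds stand at 37% of their change in bond order. The bond to nitrogen, outside the ring, shows a C3-N9 bond order of 1.41. As to where the saddle point lies along the path, the blind forecast that the transition state would be late does not hold: this is an early transition state.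

That leaves the energy you asked about. The convention comes once: what follows is electronic energy at ωB97M-V/def2-TZVP on geometries from B3LYP-D3(BJ)/def2-SVP in the gas phase wherever nothing else is named, with each barrier counted from the minimum at the reactant end of the path. The two ends of the path are separated by a reaction energy in electronic energy between the minima at the two ends of the path at ωB97M-V/def2-TZVP//B3LYP-D3(BJ)/def2-SVP in the gas phase that comes to 47.5 kcal/mol. For the climb to the saddle point the result is a 79.3 kcal/mol barrier in electronic energy above the minimum at the reactant end of the path at ωB97M-V/def2-TZVP//B3LYP-D3(BJ)/def2-SVP in the gas phase. Against that number, the blind forecast of 82.0 kcal/mol for the barrier in electronic energy above the minimum at the reactant end of the path at ωB97M-V/def2-TZVP//B3LYP-D3(BJ)/def2-SVP in the gas phase came out 2.7 kcal/mol too high.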